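The bonds that have to be made and those that have to give up a double bond are named by the atom labels of the reaction as drawn: `[N-:9]=[N+:1]=[O:2].CC(=O)O[CH:3]=[C:5](C)C>>CC(=O)O[C@@H:3]1[N:9]=[N:1][O:2][C:5]1(C)C`. The step drawn here, read from left to right, is a 1,3-dipolar cycloaddition of nitrous oxide to an alkene.

The three-atom partner is the chain N9, N1, O2, drawn with two double bonds that meet at N1. N1 carries a formal positive charge and N9, at one end of the chain, a formal negative charge; O2, at the other end, is drawn uncharged, and the molecule as a whole is neutral. The second partner is an enol ester. Its carbon-carbon double bond joins C3 and C5. C3 bears one hydrogen and the single-bonded oxygen of the acetate ester group, while C5 bears two methyl groups and no hydrogen.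

Each end of the chain is paired with one end of the alkene: O2-C5 forms at the carbon with the two methyl groups, and N9-C3 forms at the carbon with the ester oxygen. O2-N1 drops to a single bond, and C5-C3 drops to a single bond. Between N9 and N1 the drawing has a double bond on both sides of the arrow. The ester group, the hydrogen on C3 and the two methyl groups keep their bonds as drawn.

The product is a five-membered ring of C3, N9, N1, O2 and C5, and it carries no formal charges. C3 now bears N9, C5, the hydrogen and the ester oxygen, and its configuration is specified in the drawing; C5 now bears O2, C3 and the two methyl groups.

In this class two molecules meet at the saddle point; level, geometries and harmonic frequencies: B3LYP-D3(BJ)/def2-SVP, gas phase; both barriers count from the separated molecules. The energy that vibrations keep at absolute zero, the zero-point energy, differs between starting point and saddle point: that difference is added. The barrier goes from 24.8 kcal/mol in electronic energy to 25.4 kcal/mol with zero-point energy: by +0.6 kcal/mol. In the 76 reactions counted for this class the median correction is +0.8 kcal/mol, four in five from +0.5 kcal/mol to +1.1 kcal/mol. Adding 0.8 kcal/mol to the electronic barrier of each of these reactions gave the one with zero-point energy to within 0.3 kcal/mol in at least four cases in five: the margin to keep. This reaction's own sum, 25.6 kcal/mol, misses the computed 25.4 kcal/mol by 0.2 kcal/mol: inside the margin.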